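I start with what the forecaster could see. It could see two structures and the bonds that change. It could not see a single computed number. I write the step down as drawn: `C=C[N:4]=[N+:8]=[N-:1].COC(=O)OC[C:5]#[CH:9]>>C=C[n:4]1[n:8][n:1][cH:9][c:5]1COC(=O)OC`. As drawn, from left to right, this step is a 1,3-dipolar cycloaddition of an azide to an alkyne. Partner A is `C=C[N:4]=[N+:8]=[N-:1]`, which bears N1, N4 and N8, and partner B is `[CH:9]#[C:5]COC(=O)OC`, which bears C5 and C9.

I read the drawing. N4 bears the vinyl group. C5 bears the methylene group with the carbonate on it. C9 is the terminal carbon and carries a hydrogen. Two bonds form: N4-C5 and N1-C9. The product is drawn with a five-membered ring. That much is plain from the structures.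

Now the reasoning that came from them. The forecaster reasoned that neither partner was activated. It reasoned that partner A would have to bend and that partner B would have to lose its linearity before the overlap became productive. The forecaster thought the carbonate group would do little to lower the frontier orbitals of partner B. It thought the vinyl group would raise the barrier slightly. From these points the forecaster inferred one figure for the barrier.

Next came the geometry. The forecaster mistook N1 for the more nucleophilic end, which in an azide is the substituted nitrogen, here N4, and reasoned that C9 would be the more electrophilic end. It expected N1-C9 to be the shorter of the two forming bonds and N4-C5 the longer. The forecaster judged that both distances would stay well beyond final bond lengths. It argued that closing the ring would release a great deal of energy and that the transition state would therefore be early.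

I leave those guesses standing and open the calculation. The path runs in one stage. The saddle point carries a single imaginary frequency of 391i cm-1.

I check one forming bond at a time. The optimised structure has N1-C9 measuring 2.10 Å at the transition state. The forecast of 2.15 Å for N1-C9 was 0.05 Å too long, which counts as a hit. I move on to the other one. The computed saddle point has N4-C5 measuring 2.23 Å. The forecast of 2.30 Å for N4-C5 was 0.07 Å too long, which counts as a hit. For comparison I look at the closed ring, which has N4-C5 measuring 1.37 Å at the product end of the path and N1-C9 measuring 1.36 Å.

Distances are one measure. I want a second one. By bond order is meant the Wiberg bond order in the IAO basis, by charge the IAO charge, at B3LYP-D3(BJ)/def2-SVP. The bond order of N1-C9 at the transition state, 0.33, is larger than that of N4-C5, 0.25. The old bonds of the two partners show a bond order of 2.11 for N8-N1 at the transition state and a bond order of 2.53 for C5-C9. Now I ask how far the forming bonds have come. N1-C9 has made 25% of its change in bond order, and N4-C5 has made 20% of its change in bond order. In the calculation the pair has a synchronicity of 0.91 at the transition state. On average the two forming bonds stand at 22% of their change in bond order at the transition state. As for the place of the saddle point along the path, the blind forecast that the transition state would be early holds: the transition state is early.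

Now I turn to energy. The level is PBE0-D3(BJ)/def2-TZVP//B3LYP-D3(BJ)/def2-SVP in the gas phase, the energies are given in electronic energy and a barrier is counted from the separated molecules, unless something else is named. What does each partner pay, and what comes back? The 18.9 kcal/mol of electronic energy to distort partner A, the 7.2 kcal/mol of electronic energy to distort partner B and the electronic interaction energy of -13.4 kcal/mol between them add up to the barrier of 12.7 kcal/mol in electronic energy above the separated molecules at B3LYP-D3(BJ)/def2-SVP in the gas phase. Which pair of orbitals has the smaller gap? The gap from the HOMO of partner B to the LUMO of partner A at B3LYP-D3(BJ)/def2-SVP, 6.6 eV, is smaller than the gap from the HOMO of partner A to the LUMO of partner B at B3LYP-D3(BJ)/def2-SVP, 6.9 eV. How much charge crosses between the partners? Partner B has given up 0.03 e of charge at the transition state, and partner A has taken up 0.03 e of charge at the transition state. For the closed ring the calculation has a reaction energy of -77.1 kcal/mol at PBE0-D3(BJ)/def2-TZVP//B3LYP-D3(BJ)/def2-SVP in the gas phase, in electronic energy, between the separate, relaxed molecules of the two sides.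

One question remains, and that is the height of the barrier. Keeping the structures of the saddle point and of the minima on both sides as B3LYP-D3(BJ)/def2-SVP gave them, the barrier in electronic energy above the separated molecules in the gas phase is 12.7 kcal/mol at B3LYP-D3(BJ)/def2-SVP, 16.6 kcal/mol at B3LYP/6-31G(d), 18.8 kcal/mol at ωB97X-D/6-311+G(d,p), 20.8 kcal/mol at ωB97X-D/def2-TZVP and 15.5 kcal/mol at PBE0-D3(BJ)/def2-TZVP. The blind forecast of 25.0 kcal/mol for the barrier in electronic energy above the separated molecules at PBE0-D3(BJ)/def2-TZVP//B3LYP-D3(BJ)/def2-SVP in the gas phase was 9.5 kcal/mol too high. With the geometries unchanged, a better level, ωB97M-V/def2-TZVP, gives this step a barrier of 19.1 kcal/mol and a reaction energy of -74.1 kcal/mol.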